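What barrier does this step face, and what does its transition state look like: `FC(F)[CH2:6][OH:7].Fc1cc(F)cc([C:2](C(F)F)=[O:8])c1>>FC(F)[CH:6]=[O:7].Fc1cc(F)cc([C@H:2](C(F)F)[OH:8])c1`?

The forecaster reasoned that a transfer with no metal and no base to polarise the two molecules should be slow. That is where its thinking began, so let us set the scene before following it further.

As drawn, from left to right, this step is an uncatalysed transfer of two hydrogens from an alcohol to a carbonyl group.

Partner A is `[OH:7][CH2:6]C(F)F`, which bears H7, H6, C6 and O7, and partner B is `[O:8]=[C:2](c1cc(F)cc(F)c1)C(F)F`, which bears C2 and O8.

Now read the drawing patiently. In partner A, C6 bears the oxygen O7 with its H7, the hydrogen H6 and a difluoromethyl group. In partner B, C2 is double bonded to O8 and bears a difluoromethyl group and a difluorophenyl ring. H6-C2 and H7-O8 form, H6-C6 and O7-H7 break, C6-O7 rises to a double bond and C2-O8 drops to a single bond.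

Back to the forecaster. The forecaster pictured both hydrogens crossing over in one cyclic motion, H7 from O7 to O8 and H6 from C6 to C2. It reasoned that a hydrogen passing between two carbons should cost a lot of deformation energy. The forecaster argued that the difluoromethyl group on C6 should disfavour the partial positive charge on that carbon, so partner A should be a reluctant giver of H6. The forecaster reasoned that the groups on C2 should make that carbon a willing acceptor. To the forecaster these effects should roughly cancel, so a step close to thermoneutral would be the result. The forecaster concluded that the transition state should be central, with both hydrogens about midway. For H7-O8 the forecaster expected a length somewhat longer than a resting hydroxyl bond. For H6-C2 it guessed the usual value for a hydrogen in mid-transfer between two carbons.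

Now to the calculation. The optimised saddle point has a single imaginary frequency of 1394i cm-1.

Take the carbon end of the transfer. The path closes with H6-C2 at 1.11 Å at the product end of the path, and the saddle point has H6-C2 at 1.36 Å at the transition state. The forecast of 1.40 Å for H6-C2 turned out 0.04 Å too long, which counts as a hit.

On the oxygen side, the path closes with H7-O8 at 0.97 Å at the product end of the path, and the saddle point holds H7-O8 at 1.14 Å at the transition state. The forecast of 1.20 Å for H7-O8 turned out 0.06 Å too long, which counts as a hit.

The bonds that break tell the other part of the story. At C6 the path opens with H6-C6 at 1.11 Å at the reactant end of the path, and the saddle point has H6-C6 at 1.33 Å at the transition state. At O7 it opens with O7-H7 at 0.98 Å at the reactant end of the path, and the saddle point has O7-H7 at 1.25 Å at the transition state.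

How far has each bond come? The charges are IAO charges and the bond orders are of Wiberg's kind, in the IAO basis, at B3LYP-D3(BJ)/def2-SVP. The forming bonds show an H6-C2 bond order of 0.44 at the transition state and an H7-O8 bond order of 0.49. Among the breaking bonds, the bond order of H6-C6 at the transition state, 0.47, is larger than that of O7-H7, 0.38. The two carbon-oxygen bonds carry a C6-O7 bond order of 1.35 at the transition state and a C2-O8 bond order of 1.26. On average the four forming and breaking bonds stand at 52% of their change in bond order. For the hydrogen moving between the carbons, at the transition state, H6-C6 and H6-C2 are about equally far along, and for the one moving between the oxygens, H7-O8 and O7-H7 are about equally far along at the transition state. Along the path the bonds change in one stage, and along the path H7-O8 and H6-C2 change together. The blind forecast that the transition state would be central holds: the transition state is central.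

Charge has moved as well: partner A has given up 0.19 e of charge at the transition state, and partner B has taken up 0.19 e of charge at the transition state. The frontier orbitals of the two molecules stand like this: the gap from the HOMO of partner B to the LUMO of partner A at B3LYP-D3(BJ)/def2-SVP, 8.9 eV, is larger than the gap from the HOMO of partner A to the LUMO of partner B at B3LYP-D3(BJ)/def2-SVP, 5.2 eV.

That leaves the height you asked about. What follows is electronic energy at ωB97X-D/def2-TZVP on geometries from B3LYP-D3(BJ)/def2-SVP in the gas phase, with each barrier counted from the complex of the two partners, wherever nothing else is named. Bending the two molecules into their saddle-point shapes has a price: the electronic distortion energy of partner B at B3LYP-D3(BJ)/def2-SVP in the gas phase, 15.2 kcal/mol, is smaller than that of partner A, 56.0 kcal/mol. Against that price stands an electronic interaction energy of -48.5 kcal/mol between the two distorted partners at the transition state at B3LYP-D3(BJ)/def2-SVP in the gas phase. The 56.0 kcal/mol of electronic energy to distort partner A, the 15.2 kcal/mol of electronic energy to distort partner B and the electronic interaction energy of -48.5 kcal/mol between them add up to the barrier of 22.7 kcal/mol in electronic energy above the separated molecules at B3LYP-D3(BJ)/def2-SVP in the gas phase.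

The height asked about at the start is a barrier of 38.4 kcal/mol at ωB97X-D/def2-TZVP//B3LYP-D3(BJ)/def2-SVP in the gas phase, in electronic energy, above the complex of the two partners. The blind forecast of 36.0 kcal/mol for the barrier in electronic energy above the complex of the two partners at ωB97X-D/def2-TZVP//B3LYP-D3(BJ)/def2-SVP in the gas phase turned out 2.4 kcal/mol too low.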